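`FC(F)(F)[C:4]#[N+:9][O-:6].O=C(C(F)(F)F)[C:8]1=[CH:2]CCC1`

The ring to watch holds five atoms at the saddle point, C4, N9, O6, C2 and C8, in the reaction drawn as `FC(F)(F)[C:4]#[N+:9][O-:6].O=C(C(F)(F)F)[C:8]1=[CH:2]CCC1>>O=C(C(F)(F)F)[C@:8]12CCC[C@H:2]1[O:6][N:9]=[C:4]2C(F)(F)F`. The step drawn here, read from left to right, is a 1,3-dipolar cycloaddition of a nitrile oxide to an alkene.

Take the partners one at a time. In the first, C4 carries a trifluoromethyl group and is triply bonded to N9, and N9 carries O6; N9 has the formal positive charge and O6 the formal negative one. The second partner is a five-carbon ring with a double bond between C8 and C2, and C8 also carries a trifluoroacetyl group. Reading across the arrow, two bonds form: C4-C8 and O6-C2. C8-C2 drops to a single bond, and C4-N9 drops to a double bond. In the product, C4 keeps its trifluoromethyl group, C8 keeps its trifluoroacetyl group, and C2 carries O6 and one hydrogen.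

The saddle point is s-trans: the non-reacting carbonyl group on C8 has its oxygen on the side of its bond to C8 away from the double bond C8-C2. This structure and the minima on both sides were optimised at B3LYP-D3(BJ)/def2-SVP. Each other level here is a single point on those structures.

As a synthetic chemist, I have two plain questions. How high is the barrier to this step? And how far does that number differ from one level to the next?

Unless something else is named, barriers are counted from the complex of the two partners and given in electronic energy, in the gas phase, at B3LYP-D3(BJ)/def2-SVP. The calculation gives a barrier of 13.0 kcal/mol above the complex of the two partners, in electronic energy at B3LYP-D3(BJ)/def2-SVP in the gas phase. For the whole step, the optimised structures come with a reaction energy that comes to -38.1 kcal/mol between the minima at the two ends of the path, in electronic energy at B3LYP-D3(BJ)/def2-SVP in the gas phase.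

Now for the single points, starting with ωB97M-V/def2-TZVP. Here the saddle point stands at a barrier of 15.3 kcal/mol above the complex of the two partners, in electronic energy at ωB97M-V/def2-TZVP//B3LYP-D3(BJ)/def2-SVP in the gas phase. The whole step then comes with a reaction energy that comes to -46.9 kcal/mol between the minima at the two ends of the path, in electronic energy at ωB97M-V/def2-TZVP//B3LYP-D3(BJ)/def2-SVP in the gas phase. Going from B3LYP-D3(BJ)/def2-SVP to ωB97M-V/def2-TZVP//B3LYP-D3(BJ)/def2-SVP, in electronic energy in the gas phase, raises the barrier, counted from the complex of the two partners, by 2.3 kcal/mol.

The remaining level is ωB97X-D/6-311+G(d,p). This single point places the saddle point at a barrier of 15.6 kcal/mol above the complex of the two partners, in electronic energy at ωB97X-D/6-311+G(d,p)//B3LYP-D3(BJ)/def2-SVP in the gas phase. For the whole step, it has a reaction energy that comes to -44.1 kcal/mol between the minima at the two ends of the path, in electronic energy at ωB97X-D/6-311+G(d,p)//B3LYP-D3(BJ)/def2-SVP in the gas phase. Going from B3LYP-D3(BJ)/def2-SVP to ωB97X-D/6-311+G(d,p)//B3LYP-D3(BJ)/def2-SVP, in electronic energy in the gas phase, raises the barrier, counted from the complex of the two partners, by 2.6 kcal/mol.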